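When a symmetric diene meets a thioketone with an ethyl and a methyl group on its carbon, how far apart do the endo and exo barriers lie?

Start with the structures. The diene is `C/[CH:7]=[CH:5]/[CH:8]=[CH:6]/C` and the dienophile is `CC[C:9](C)=[S:1]`. The diene is a chain of four carbons, C7, C5, C8 and C6, with C5 and C8 as the inner carbons and a methyl group on each of the two ends. The dienophile has its double bond between C9 and S1, and C9 also carries the ethyl and the methyl group.

Written out for the endo path, the reaction is `C/[CH:7]=[CH:5]/[CH:8]=[CH:6]/C.CC[C:9](C)=[S:1]>>CC[C@:9]1(C)[C@H:7](C)[CH:5]=[CH:8][C@H:6](C)[S:1]1`.

Reading it atom by atom: two new bonds form, C7-C9 and C6-S1. C9-S1 drops to a single bond, C7-C5 and C8-C6 each drop to a single bond, and C5-C8 rises to a double bond. The drawn product is a ring of six atoms: C9, C7, C5, C8, C6 and S1. The diene is symmetric as drawn, so the connectivity of the ring comes out the same whichever end meets the carbon of the dienophile.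

Note to self: the fork lies outside the connectivity. Both paths make C7-C9 and C6-S1. They differ in name, endo or exo, and the names go by the ethyl group on C9. The endo product is `CC[C@:9]1(C)[C@H:7](C)[CH:5]=[CH:8][C@H:6](C)[S:1]1` and the exo product is `CC[C@:9]1(C)[C@@H:7](C)[CH:5]=[CH:8][C@@H:6](C)[S:1]1`. Compare the stereo marks in these two drawings: C9 is drawn alike, and C7 and C6 carry opposite marks.

That leaves several open questions. Where on its path does each transition state stand? Do the two transition states differ in how far the forming bonds have come, or in the charges on the reacting atoms? How high is each barrier? And how do the two ring products compare in energy?

At both transition states the reacting atoms form a ring of six atoms. Before going on, a convention for reading them: the charges are IAO charges and the bond orders are of Wiberg's kind, in the IAO basis, at B3LYP-D3(BJ)/def2-SVP. Now the place of each saddle point on its path: the transition state is early in both paths. Next, the two saddle points side by side: the two paths are about the same in the mean share of their change in bond order that the two forming bonds have made, the charge on C7, the charge on C6, the charge on C9, the charge on S1 and the synchronicity, all at the transition state.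

On to the energies, with the convention for those too: unless the sentence names something else, read every energy as electronic energy at ωB97M-V/def2-TZVP on geometries from B3LYP-D3(BJ)/def2-SVP in the gas phase and every barrier as measured from the separated molecules. Here are the two paths with their barriers: the barrier in electronic energy above the separated molecules at ωB97M-V/def2-TZVP//B3LYP-D3(BJ)/def2-SVP in the gas phase on the endo path, 13.9 kcal/mol, and that on the exo path, 13.9 kcal/mol, are about the same. For the gap between them, the barrier in electronic energy above the separated molecules at ωB97M-V/def2-TZVP//B3LYP-D3(BJ)/def2-SVP in the gas phase of the exo path and that of the endo path lie 0.0 kcal/mol apart, which counts as about the same. The verdict on the fork: the exo path and the endo path lie too close to name a winner.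

The two ring products come next: the reaction energy in electronic energy between the separate, relaxed molecules of the two sides at ωB97M-V/def2-TZVP//B3LYP-D3(BJ)/def2-SVP in the gas phase on the endo path, -36.3 kcal/mol, and that on the exo path, -36.4 kcal/mol, are about the same.

And the pair of barriers from the geometry step? The barrier in electronic energy above the separated molecules at B3LYP-D3(BJ)/def2-SVP in the gas phase on the endo path, 7.5 kcal/mol, and that on the exo path, 7.5 kcal/mol, are about the same.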